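The reactant `[CH2:7]=[C:9](C)/[C:6](O)=[C:3](\N)O` is an open chain of four conjugated carbon atoms, C7, C9, C6 and C3. C7 is an unsubstituted methylene end. C9 bears a methyl group, C6 a hydroxyl group, and C3 carries both an amino group and a hydroxyl group. In the product `C[C:9]1=[C:6](O)[C@@:3](N)(O)[CH2:7]1` these four carbon atoms make up a four-membered ring. As drawn, C3-C7 forms, C6-C3 drops to a single bond, C6-C9 rises to a double bond, and C9-C7 drops to a single bond. C3 ends as a carbon with four single bonds and a defined configuration.

From the structures alone, the forecaster reasoned that the amino and hydroxyl groups on C3 are conjugated with the chain in the open form. It reasoned that ring closure would cut them off from that conjugation, and that the small ring would cost energy besides. The forecaster concluded that the closure should be uphill and should carry a large barrier. Because the product was thought to lie above the reactant, the forecaster expected a late transition state. It also expected one passage over one saddle, with no intermediate and no second stage.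

Two conventions are needed before the path is followed. On the energies, what follows is electronic energy at B3LYP-D3(BJ)/def2-SVP in the gas phase wherever nothing else is named, with each barrier counted from the minimum at the reactant end of the path. On the bonding measures, by bond order is meant the Wiberg bond order in the IAO basis, by charge the IAO charge.

The quantity to watch along the path is the separation of the two chain ends, C3 and C7. On the reactant side of the summit, at 23% of the stretch of the path in which the bonds change the electronic energy at B3LYP-D3(BJ)/def2-SVP in the gas phase is 34.1 kcal/mol above the minimum at the reactant end of the path, with C3-C7 at 2.53 Å (bond order 0.19).

The next matter is the height of the summit itself. The calculation gives a 41.2 kcal/mol barrier in electronic energy above the minimum at the reactant end of the path at B3LYP-D3(BJ)/def2-SVP in the gas phase. A single-point evaluation on the same geometry gives a 42.0 kcal/mol barrier in electronic energy above the minimum at the reactant end of the path at ωB97M-V/def2-TZVP//B3LYP-D3(BJ)/def2-SVP in the gas phase. On the height of the barrier: the blind forecast of 40.0 kcal/mol for the barrier in electronic energy above the minimum at the reactant end of the path at B3LYP-D3(BJ)/def2-SVP in the gas phase came out 1.2 kcal/mol too low, which counts as a hit.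

Where on the path does this summit stand? According to the calculation, the transition state comes at 51% of the stretch of the path in which the bonds change. On the position of the transition state: the blind forecast that the transition state would be late does not hold: judged by how far the bond changes have come, the transition state is central.

Beyond the summit the same pair of atoms remains the thing to look at. On the product side, at 76% of the stretch of the path in which the bonds change the electronic energy at B3LYP-D3(BJ)/def2-SVP in the gas phase is 34.6 kcal/mol above the minimum at the reactant end of the path, with C3-C7 at 1.94 Å (bond order 0.73).

What remains is the shape of the path as a whole. On that point: the blind forecast that the path would run in one stage holds: the path runs in one stage.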